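An odd rearrangement, the forecaster thought on seeing `C[C:4](C)([CH3:5])/[N:1]=[CH:2]\[C:6]#[N:7]` turn into `C[C:4](C)=[N:1][CH:2]1[N:7]=[C:6]1[CH3:5]`. I lay out the skeleton before I follow that thought. N1 carries a tert-butyl group through C4. C5 is one methyl of that group. N1 is doubly bonded to C2, and C2 carries the cyano group, C6 and N7. In the product C5 sits on C6. C2, C6 and N7 make a three-membered ring. So C4-C5 breaks. C5-C6 forms. C2-N7 forms and closes the small ring. C4-N1 rises to a double bond, and C2-N1 drops to a single bond. That is the bookkeeping. I commit to it and go on.

Now the forecast. The forecaster reasoned that a strong bond to a saturated methyl carbon has to go with no good acceptor in reach. It thought that a methyl carbon is a poor migrating group in a bridging arrangement. It reasoned that the triple bond of the cyano group must be given up as well, and that the small ring with its double bond would be costly. The barrier should therefore be that of an unassisted carbon-carbon cleavage. The forecaster judged the product to be the less stable end, and it concluded that the saddle point would look like the product. Both new bonds should then be fairly advanced there. The ring closure was expected to be the shorter contact. The methyl was expected to stand farther from its new partner, since the forecaster thought its travel the hardest part.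

Next, the geometry. The reacting atoms form a ring of six atoms at the saddle point. I take the migrating methyl and its new partner, and the optimised structure has C5-C6 at 1.97 Å at the transition state. The forecast of 2.15 Å for C5-C6 is 0.18 Å longer than the calculated value. The bond it is leaving comes next, and I find C4-C5 at 2.33 Å. Then the ring closure, where the same structure shows C2-N7 at 2.43 Å. On this contact, the forecast of 1.85 Å for C2-N7 is 0.58 Å shorter than the calculated value.

What moves along the reaction coordinate? The saddle point carries a single imaginary frequency of 591i cm-1. Within that mode, C5-C6 makes up 68% of the stretching of the three forming and breaking bonds in the imaginary mode, and C2-N7 makes up 3% of the stretching of the three forming and breaking bonds in the imaginary mode.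

Lengths are one measure. I want the bonding as well, and a convention for it: by bond order is meant the Wiberg bond order in the IAO basis, by charge the IAO charge, at B3LYP-D3(BJ)/def2-SVP. For the methyl transfer, C5-C6 has covered 48% of the way to its product bond order at the transition state. For the departing bond, C4-C5 has covered 64% of the way to its product bond order. For the ring closure, C2-N7 has covered 7% of the way to its product bond order. I note the pair of new bonds side by side: the bond order of C5-C6 at the transition state, 0.50, is larger than that of C2-N7, 0.08. One overall figure remains: on average the three forming and breaking bonds stand at 40% of their change in bond order at the transition state. That brings me to where the saddle point lies on the path: the blind forecast that the transition state would be late does not hold: the transition state is early.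

Only the energy is left. One convention before it: energies are given in electronic energy at ωB97M-V/def2-TZVP//B3LYP-D3(BJ)/def2-SVP in the gas phase, unless something else is named, and a barrier is counted from the minimum at the reactant end of the path. The two ends of the path are separated by a reaction energy in electronic energy between the minima at the two ends of the path at ωB97M-V/def2-TZVP//B3LYP-D3(BJ)/def2-SVP in the gas phase that comes to 25.0 kcal/mol. The climb to the saddle point comes out as an 82.8 kcal/mol barrier in electronic energy above the minimum at the reactant end of the path at ωB97M-V/def2-TZVP//B3LYP-D3(BJ)/def2-SVP in the gas phase. The blind forecast of 82.0 kcal/mol for the barrier in electronic energy above the minimum at the reactant end of the path at ωB97M-V/def2-TZVP//B3LYP-D3(BJ)/def2-SVP in the gas phase lies 0.8 kcal/mol under the calculated value and counts as a hit.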